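What could the forecaster see? It saw the structures and the bonds that change, and its view stopped there: the barrier and the lengths at the transition state lay hidden from it. So the structures come first: `c12c(cccc1)c(cn[n:6]2)Nc1cc(ccc1)Br.[CH3:1][Br:5]>>[n+:6]1([CH3:1])ncc(Nc2cccc(Br)c2)c2ccccc12.[Br-:5]`. What happens here is an SN2 attack on an alkyl halide by the ring nitrogen of a pyridine-type heteroarene.

What can be read off the drawing? The substrate has two adjacent ring nitrogens in a six-membered ring, and that ring is fused to a benzene ring. N6 is the ring nitrogen bonded to a fusion carbon. An amino nitrogen links the other side of this ring to a bromophenyl group. In bromomethane, C1 carries three hydrogens and Br5. N6-C1 forms and C1-Br5 breaks, and two neutral reactants give a cation and a bromide anion.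

What had to be inferred from this alone? The forecaster pictured N6 attacking C1 from behind the carbon-bromine bond. It reasoned that separating charge should be costly, and it expected the carbon-bromine bond to be much stretched at the saddle point. The forecaster argued that the amino nitrogen should push electron density through the ring onto N6. It expected a hydrogen of the benzo ring to hamper the incoming methyl group, and it judged that these two effects should roughly cancel. The forecaster concluded that the barrier should resemble that of a plain pyridine attacking bromomethane. It expected N6-C1 at the transition state to be clearly longer than in the product.

Each of these expectations needs a number before it can be judged. Behind both geometries and energies stands OrbMol v2, which is a neural network potential. Barriers start from the complex of the two partners, as gas-phase electronic energy, save where noted.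

How high is the step? The calculation gives a barrier of 29.3 kcal/mol. The blind guess of 22.0 kcal/mol for the barrier turned out 7.3 kcal/mol too low. The path was followed from one starting conformer.

What holds the atoms at the saddle point? GFN2-xTB gave both the charges and the Wiberg bond orders. The optimised transition state has N6-C1 with a bond order of 0.48 at the saddle, beside C1-Br5 with a bond order of 0.43.

Those are bond orders, and the lengths remain to be asked about. What of the new bond? The product has N6-C1 measuring 1.47 Å at the product end, and the saddle point shows N6-C1 of length 1.89 Å at the transition state. The guess of 2.02 Å for N6-C1 turned out 0.13 Å too long.

And the bond that breaks? The reactant has a C1-Br5 separation of 1.94 Å in the path's first minimum, and the saddle point shows a C1-Br5 separation of 2.51 Å at the saddle point. The guess of 2.48 Å for C1-Br5 ended up 0.03 Å too short. The potential aims to copy ωB97M-V in def2-TZVPD.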